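The 3-pyridyl member: `[CH:6]#[CH:7].c1cncc([S:2][OH:8])c1>>c1cncc([S@:2]([CH:7]=[CH2:6])=[O:8])c1`. The isobutyl member: `[CH:6]#[CH:7].CC(C)C[S:2][OH:8]>>CC(C)C[S@@:2]([CH:7]=[CH2:6])=[O:8]`. Taken from left to right as drawn, each of the two reactions is a syn addition of a sulfenic acid to an alkyne over five centres, giving the vinyl sulfoxide.

The single change between the two reactions is the group on S2. In the 3-pyridyl member this group is a six-membered ring holding one nitrogen atom, bonded to S2 through a ring carbon that lies two bonds from that nitrogen. In the isobutyl member it is a branched chain of four carbon atoms, bonded to S2 through its methylene end. The left-hand side of each member consists of two separate molecules: ethyne, with C6 and C7 as its carbon atoms, and a sulfenic acid, in which S2 carries the group and O8, and O8 carries H8. The right-hand side of each member is one molecule, a vinyl sulfoxide. It has two bonds that the left-hand side does not have, C6-H8 and C7-S2, and O8-H8 is gone. C6-C7 is drawn triple on the left and double on the right, and the sulfur-oxygen bond is drawn single on the left and double on the right. On both sides of both members the group stands directly on S2, an atom whose bonds change.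

A difference of 1.0 kcal/mol or less is too close to call; above that, the lower reaction energy is the more negative or less positive one; the structures of reactants and products were optimised once, at B3LYP-D3(BJ)/def2-SVP, and both levels use them; for both members the reaction energy is taken between the separate, relaxed molecules of the two sides, right-hand side less left-hand side; what is compared throughout is the electronic reaction energy in the gas phase. The 3-pyridyl member has a reaction energy of -20.9 kcal/mol at B3LYP/def2-SVP, the isobutyl member one of -23.2 kcal/mol; the isobutyl member's reaction energy is the lower of the two, by 2.3 kcal/mol. At B3LYP-D3(BJ)/def2-SVP the 3-pyridyl member shows a reaction energy of -25.9 kcal/mol, the isobutyl member one of -28.0 kcal/mol: the isobutyl member is lower in reaction energy by 2.1 kcal/mol. Run the isobutyl member's reaction forwards and the 3-pyridyl member's backwards, on paper: the energy of that exchange is the isobutyl member's reaction energy less the 3-pyridyl member's. As the level changes, the 3-pyridyl member's reaction energy shifts by -5.0 kcal/mol, the isobutyl member's by -4.8 kcal/mol; the difference was -2.3 kcal/mol and becomes -2.1 kcal/mol: a change of 0.2 kcal/mol. For this class the count runs over 279 pairs, which draw on 200 reactions: a pair's difference changes by a median of 0.4 kcal/mol, against 6.6 kcal/mol for a reaction energy alone, both as sizes; in eight pairs out of ten the change is 0.9 kcal/mol or less; ranking is possible at B3LYP/def2-SVP for 184 pairs: at B3LYP-D3(BJ)/def2-SVP the ranking comes out the same in 170, opposite in none, too close to call in 14; this pair is one of the pairs counted for the class. Looking ahead to the next pair of this class, the difference at B3LYP/def2-SVP serves as the estimate at B3LYP-D3(BJ)/def2-SVP, to within 0.9 kcal/mol eight times out of ten; the lower member stays the lower in 170 of 184 pairs that can be ranked; single reaction energies are shifted at least twice as much, 6.6 kcal/mol against 0.4 kcal/mol in the median; the 0.9 kcal/mol reflects how the differences scatter, not how accurate either level is. This pair: a change of 0.2 kcal/mol in the difference, within the 0.9 kcal/mol that covers eight pairs in ten; the ranking is the same both times: the isobutyl member lies lower at B3LYP/def2-SVP and at B3LYP-D3(BJ)/def2-SVP.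

How often such an estimate holds was counted on some computed cases of the class; for further cases it may hold less often.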